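`C[C:5]#[N+:4][CH2-:6].C[C:1]#[C:8]C1CCCC1`

A methyl group sits on C5 and a methylene end forms C6 in one reactant, `C[C:5]#[N+:4][CH2-:6]`, while a methyl group sits on C1 and a cyclopentyl ring on C8 in the other, `C[C:1]#[C:8]C1CCCC1`; the product as drawn is `C[C:5]1=[N:4][CH2:6][C:1](C)=[C:8]1C1CCCC1`. The step drawn here, read from left to right, is a 1,3-dipolar cycloaddition of a nitrile ylide to an alkyne.

What is each molecule? In the ylide, the reacting atoms run C5, N4, C6, with a triple bond from C5 to N4. N4 carries a positive formal charge and C6 a negative one, and C6 also bears two hydrogens. The alkyne has its triple bond between C1 and C8, and neither of these carbons bears a hydrogen. The product carries no formal charges and holds a five-membered ring with one nitrogen in it.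

Which bonds are new, and which are gone? Two bonds form, C5-C8 and C6-C1. No pair of bonded atoms comes apart. C8-C1, triple in the alkyne, is drawn double in the product, and the carbon-nitrogen triple bond of the ylide is drawn double there as well.

What does each new bond join? C5-C8 links the methyl-bearing carbon of the ylide to the cyclopentyl-bearing carbon of the alkyne. C6-C1 links the methylene end to the methyl-bearing carbon of the alkyne.

All energies are electronic energies in the gas phase; both levels are run on one set of geometries, from B3LYP-D3(BJ)/def2-SVP; reaction energies are differences between the separate, relaxed molecules of the two sides.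

For this step the calculation gives a reaction energy of -80.8 kcal/mol at B3LYP/def2-SVP and of -89.7 kcal/mol at B3LYP-D3(BJ)/def2-SVP; that is a shift of -8.9 kcal/mol.

Over 296 counted steps of this class, the median shift is -7.3 kcal/mol, with eight of ten between -9.4 kcal/mol and -5.8 kcal/mol; this step, one of those counted, lies inside that span.

For a further step of this class, its reaction energy at B3LYP/def2-SVP less 7.3 kcal/mol stands for the one at B3LYP-D3(BJ)/def2-SVP, allowing 2.1 kcal/mol, that span's farthest reach from its median; the margin tells how well the one level can stand in for the other in this class, not how accurate either is.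

For this step the rule yields -80.8 kcal/mol less 7.3 kcal/mol, that is -88.1 kcal/mol, where B3LYP-D3(BJ)/def2-SVP gives -89.7 kcal/mol, a gap of 1.6 kcal/mol, inside the margin.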